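`COC(=O)c1ccc([C:9]#[N+:2][N-:8][C:1](OC)=[CH2:3])cc1`

I begin with the drawing. C9 carries a benzene ring, and that ring has an ester group para to C9. C1 carries a methoxy group and is double-bonded to the methylene end C3. Between these two carbons sit N2, with a formal plus charge, and N8, with a formal minus charge. C9 is tied to N2 by a triple bond. Now I write out the step: `COC(=O)c1ccc([C:9]#[N+:2][N-:8][C:1](OC)=[CH2:3])cc1>>COC(=O)c1ccc([C:9]2=[N:2][N:8]=[C:1](OC)[CH2:3]2)cc1`. The step drawn here, read from left to right, is a 1,5-electrocyclisation of an N-vinyl nitrile imine. C9-C3 forms. C1-C3 drops to a single bond. N8-C1 rises to a double bond. C9-N2 is drawn triple on the left and double on the right. The product holds a five-membered ring.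

That gives me one saddle point to place. How high is it? Does the number move when I change the kind of energy? Does it move when I change the level on the same geometries?

I fix the convention now. The setting, unless another is named: electronic energy, ωB97M-V/def2-TZVP//B3LYP-D3(BJ)/def2-SVP, the gas phase, with a barrier measured from the reactant at its lowest located minimum. On that footing the calculation finds a 13.0 kcal/mol barrier in electronic energy above the reactant at its lowest located minimum at ωB97M-V/def2-TZVP//B3LYP-D3(BJ)/def2-SVP in the gas phase.

Next I go through the kinds of energy, one at a time. I add zero-point energy, and the step shows a 12.3 kcal/mol barrier in electronic energy with zero-point energy above the reactant at its lowest located minimum at ωB97M-V/def2-TZVP//B3LYP-D3(BJ)/def2-SVP in the gas phase. At B3LYP-D3(BJ)/def2-SVP in the gas phase, electronic energy with zero-point energy in place of electronic energy moves the barrier, counted from the reactant at its lowest located minimum, by 0.7 kcal/mol: the two values count as about the same.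

Enthalpy is my next stop. Here I write down an 11.8 kcal/mol barrier in enthalpy above the reactant at its lowest located minimum at ωB97M-V/def2-TZVP//B3LYP-D3(BJ)/def2-SVP in the gas phase. At B3LYP-D3(BJ)/def2-SVP in the gas phase, enthalpy in place of electronic energy lowers the barrier, counted from the reactant at its lowest located minimum, by 1.2 kcal/mol.

Then comes free energy. The free energy of activation is the difference in Gibbs free energy between the saddle point and the reactant. The harmonic treatment yields a 13.5 kcal/mol barrier in free energy (harmonic, 1 atm) above the reactant at its lowest located minimum at ωB97M-V/def2-TZVP//B3LYP-D3(BJ)/def2-SVP in the gas phase. At B3LYP-D3(BJ)/def2-SVP in the gas phase, free energy (harmonic, 1 atm) in place of electronic energy moves the barrier, counted from the reactant at its lowest located minimum, by 0.5 kcal/mol: the two values count as about the same.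

Now I treat the low modes differently. The step then has a 13.1 kcal/mol barrier in free energy (low modes after Grimme, 1 atm) above the reactant at its lowest located minimum at ωB97M-V/def2-TZVP//B3LYP-D3(BJ)/def2-SVP in the gas phase. At B3LYP-D3(BJ)/def2-SVP in the gas phase, free energy (low modes after Grimme, 1 atm) in place of electronic energy moves the barrier, counted from the reactant at its lowest located minimum, by 0.1 kcal/mol: the two values count as about the same.

The standard state is the last thing to change. The harmonic route now shows a 13.5 kcal/mol barrier in free energy (harmonic, 1 M) above the reactant at its lowest located minimum at ωB97M-V/def2-TZVP//B3LYP-D3(BJ)/def2-SVP in the gas phase. At B3LYP-D3(BJ)/def2-SVP in the gas phase, free energy (harmonic, 1 M) in place of electronic energy moves the barrier, counted from the reactant at its lowest located minimum, by 0.5 kcal/mol: the two values count as about the same. With the low modes after Grimme I arrive at a 13.1 kcal/mol barrier in free energy (low modes after Grimme, 1 M) above the reactant at its lowest located minimum at ωB97M-V/def2-TZVP//B3LYP-D3(BJ)/def2-SVP in the gas phase. At B3LYP-D3(BJ)/def2-SVP in the gas phase, free energy (low modes after Grimme, 1 M) in place of electronic energy moves the barrier, counted from the reactant at its lowest located minimum, by 0.1 kcal/mol: the two values count as about the same.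

I keep the geometries and change the level. On the geometries optimised at B3LYP-D3(BJ)/def2-SVP, the saddle point's and those of the minima on both sides, the barrier in electronic energy above the reactant at its lowest located minimum in the gas phase comes to 16.2 kcal/mol at B3LYP-D3(BJ)/def2-SVP, 15.7 kcal/mol at B3LYP/6-31G(d), 16.5 kcal/mol at M06-2X/6-311+G(d,p), 15.1 kcal/mol at ωB97X-D/def2-TZVP and 13.0 kcal/mol at ωB97M-V/def2-TZVP. I take the shifts one by one. Going from B3LYP-D3(BJ)/def2-SVP to B3LYP/6-31G(d)//B3LYP-D3(BJ)/def2-SVP, in electronic energy in the gas phase, moves the barrier, counted from the reactant at its lowest located minimum, by 0.5 kcal/mol: the two values count as about the same. Going from B3LYP-D3(BJ)/def2-SVP to M06-2X/6-311+G(d,p)//B3LYP-D3(BJ)/def2-SVP, in electronic energy in the gas phase, moves the barrier, counted from the reactant at its lowest located minimum, by 0.3 kcal/mol: the two values count as about the same. Going from B3LYP-D3(BJ)/def2-SVP to ωB97X-D/def2-TZVP//B3LYP-D3(BJ)/def2-SVP, in electronic energy in the gas phase, lowers the barrier, counted from the reactant at its lowest located minimum, by 1.1 kcal/mol.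

That leaves the end of the path, the ring itself. The step has a reaction energy of -57.2 kcal/mol in electronic energy between the minima at the two ends of the path at ωB97M-V/def2-TZVP//B3LYP-D3(BJ)/def2-SVP in the gas phase. The step shows a reaction energy of -45.7 kcal/mol in electronic energy between the minima at the two ends of the path at B3LYP-D3(BJ)/def2-SVP in the gas phase.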